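Look at what the forecaster could see, and at what it could not. It could see the structures, the bond that changes, the level and the medium; it could see no number of the calculation. Here is the drawing that it worked from, and you can read it the same way: `Cc1cc(-c2ccc(Br)cc2)c[n:9][c:5]1[N:4]=[N+:2]=[N-:1]>>Cc1cc(-c2ccc(Br)cc2)c[n:9]2[c:5]1[n:4][n:2][n:1]2`.

As drawn, from left to right, this step is an azide-tetrazole ring closure.

What can you read off the left side? There is a six-membered ring holding the nitrogen N9, with the carbon C5 right beside it. C5 carries the azide chain N4, N2, N1, and N1 is its free end. The ring carbon on the other side of C5 bears a methyl group. A bromophenyl group stands two ring atoms along from N9.

And the right side? The same atoms are all there, and N1 is now bonded to N9. One bond forms as drawn, N9-N1, and no bond is marked as breaking. The formal charges of the azide chain, plus on N2 and minus on N1, are gone from the drawing. The product carries a five-membered ring fused to the six-membered one. The methyl group and the bromophenyl group stay on their carbons.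

So what did the forecaster make of all this? The forecaster pictured an electron-rich ring nitrogen giving its lone pair to the electrophilic end of the azide. The forecaster reasoned that the bromophenyl group would pull density out of the ring and make N9 a slightly weaker attacker. That effect should raise the barrier a little, and the forecaster guessed a figure for it on those lines.

Then it turned to the new bond. The forecaster expected N9 and N1 to be still rather far apart at the transition state. The forecaster guessed a figure for that distance too. That figure was expected to lie close to midway between the open reactant separation and the final single bond. The forecaster concluded that the transition state would be central.

Now the calculation. Unless the sentence names something else, read every energy as electronic energy at PBE0-D3(BJ)/def2-TZVP on geometries from B3LYP-D3(BJ)/def2-SVP in the gas phase and every barrier as measured from the minimum at the reactant end of the path.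

What kind of path is it? In the calculation, the path runs in one stage.

What do the surroundings do to the climb? Start with one acetonitrile model: at B3LYP-D3(BJ)/def2-SVP, in electronic energy, a conductor-like polarizable continuum model of acetonitrile in place of the gas phase lowers the barrier, counted from the reactant at its lowest located minimum, by 1.1 kcal/mol. Turn to the other one: at B3LYP-D3(BJ)/def2-SVP, in electronic energy, the SMD (solvation model based on density) continuum model of acetonitrile in place of the gas phase lowers the barrier, counted from the reactant at its lowest located minimum, by 1.9 kcal/mol. For toluene, the picture has two entries as well, and here is the first: at B3LYP-D3(BJ)/def2-SVP, in electronic energy, a conductor-like polarizable continuum model of toluene in place of the gas phase moves the barrier, counted from the reactant at its lowest located minimum, by 0.6 kcal/mol: the two values count as about the same. Here is the second: at B3LYP-D3(BJ)/def2-SVP, in electronic energy, the SMD (solvation model based on density) continuum model of toluene in place of the gas phase lowers the barrier, counted from the reactant at its lowest located minimum, by 1.2 kcal/mol.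

How high is the climb itself? With the saddle point and the minima on both sides kept as optimised at B3LYP-D3(BJ)/def2-SVP, the barrier in electronic energy above the minimum at the reactant end of the path in the gas phase comes to 20.0 kcal/mol at B3LYP-D3(BJ)/def2-SVP, 18.0 kcal/mol at B3LYP/6-31G(d), 19.9 kcal/mol at B3LYP-D3(BJ)/def2-TZVP, 21.3 kcal/mol at ωB97X-D/def2-TZVP and 19.5 kcal/mol at PBE0-D3(BJ)/def2-TZVP. The blind forecast of 21.0 kcal/mol for the barrier in electronic energy above the minimum at the reactant end of the path at PBE0-D3(BJ)/def2-TZVP//B3LYP-D3(BJ)/def2-SVP in the gas phase lies 1.5 kcal/mol over the calculated value and counts as a hit.

And where does the path end? The calculation puts the step at a -5.0 kcal/mol reaction energy at PBE0-D3(BJ)/def2-TZVP//B3LYP-D3(BJ)/def2-SVP in the gas phase, in electronic energy, between the minima at the two ends of the path.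

Now take the forming bond. The optimised saddle structure has an N9-N1 distance of 1.99 Å at the transition state. The forecast of 2.00 Å for N9-N1 is 0.01 Å longer than the calculated value and counts as a hit. For scale, the closed ring has an N9-N1 distance of 1.35 Å at the product end of the path.

How far have the electrons moved by then? You need two definitions to follow the next numbers. By bond order is meant the Wiberg bond order in the IAO basis, by charge the IAO charge, at B3LYP-D3(BJ)/def2-SVP.

Begin with the charges on the two nitrogens that join. The calculation sets -0.31 e on N9 at the reactant end of the path beside -0.18 e on N9 at the transition state. At the other end of the new bond, it sets -0.13 e on N1 at the reactant end of the path beside -0.07 e on N1 at the transition state.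

Then come the bonds. The computed structure shows an N9-N1 bond order of 0.44, along with a C5-N4 bond order of 1.18 and an N2-N1 bond order of 2.10. N9-N1 has covered 36% of the way to its product bond order. On the place of the saddle point along the path, the blind forecast that the transition state would be central does not hold: the transition state is early.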